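`C/[CH:4]=[CH:2]/[CH2:6][CH2:5]/[CH:7]=[CH:3]/C(N)=O>>C[C@@H:4]([CH:2]=[CH2:6])[C@@H:3](C(N)=O)[CH:7]=[CH2:5]`

`C/[CH:4]=[CH:2]/[CH2:6][CH2:5]/[CH:7]=[CH:3]/C1OCCO1>>C[C@@H:4]([CH:2]=[CH2:6])[C@@H:3](C1OCCO1)[CH:7]=[CH2:5]`

The two reactions shown share their class: either one, taken from left to right as drawn, is a Cope rearrangement.

Single change between the two: the group on C3. The carbamoyl member has a carbamoyl group there, the 1,3-dioxolan-2-yl member a 1,3-dioxolan-2-yl group, a ring of five atoms with two oxygens, attached through the ring carbon between them. Left-hand side, in both members: one open chain. A methyl group sits on C4, C4 is double-bonded to C2, C2 is bonded to C6, C6 to C5, C5 to C7, and C7 is double-bonded to C3. Right-hand side, again in both: C4-C3 is a new bond and C6-C5 is gone. C2-C6 rises to a double bond and so does C5-C7; C4-C2 and C7-C3 each drop to a single bond. C6 and C5 are now terminal methylene ends, and the right-hand molecule has the vinyl unit C2-C6 on C4 and the vinyl unit C5-C7 on C3. The changed group stands on C3 on each side, directly on an atom whose bonds change: a double-bond carbon of C7-C3 on the left, one end of the new C4-C3 bond on the right.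

A reaction energy is, for both members, the difference between the reactant and the product, each at its lowest located minimum, left-hand side subtracted from right-hand side; structures are not part of the comparison: reactants and products are those optimised at B3LYP-D3(BJ)/def2-SVP for both levels; neither the kind of energy nor the medium changes: each number is an electronic reaction energy in the gas phase; two reaction energies within 1.0 kcal/mol of each other are too close to call; otherwise the more negative one is named as the lower.

The reaction energies at B3LYP-D3(BJ)/def2-SVP are 4.8 kcal/mol (the carbamoyl member) and 2.9 kcal/mol (the 1,3-dioxolan-2-yl member); the difference comes to 1.9 kcal/mol, and the lower value belongs to the 1,3-dioxolan-2-yl member.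

Taken at ωB97M-V/def2-TZVP, the reaction energy is 3.6 kcal/mol in the carbamoyl member's case and 2.3 kcal/mol in the 1,3-dioxolan-2-yl member's; the two differ by 1.3 kcal/mol, with the 1,3-dioxolan-2-yl member the lower.

The 1,3-dioxolan-2-yl member's reaction energy less the carbamoyl member's equals the energy of an exchange on paper, in which the 1,3-dioxolan-2-yl member's reaction runs forwards and the carbamoyl member's backwards.

From B3LYP-D3(BJ)/def2-SVP to ωB97M-V/def2-TZVP, -1.2 kcal/mol is the shift of the carbamoyl member's reaction energy and -0.6 kcal/mol that of the 1,3-dioxolan-2-yl member's; the difference reads -1.9 kcal/mol at B3LYP-D3(BJ)/def2-SVP and -1.3 kcal/mol at ωB97M-V/def2-TZVP and so changes by 0.6 kcal/mol.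

In this class, where 249 pairs of 192 reactions are counted, one reaction energy shifts by 1.7 kcal/mol and a pair's difference by 0.7 kcal/mol (median sizes); in eight pairs out of ten the difference changes by 1.3 kcal/mol at most; ranking is possible at B3LYP-D3(BJ)/def2-SVP for 184 pairs: at ωB97M-V/def2-TZVP the ranking comes out the same in 155, opposite in none, too close to call in 29; that count includes this pair.

Looking ahead to the next pair of this class, take the difference as it stands at B3LYP-D3(BJ)/def2-SVP and use that value at ωB97M-V/def2-TZVP: eight pairs out of ten stay within 1.3 kcal/mol; the ranking is kept in 155 of 184 ranked pairs; the 0.7 kcal/mol of a difference compares with 1.7 kcal/mol for a reaction energy on its own: at least double; agreement between the two settings is counted; the accuracy of either level is a separate matter.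

Carried over unchanged, this pair's difference would be off by 0.6 kcal/mol, within the 1.3 kcal/mol allowed; and the 1,3-dioxolan-2-yl member keeps the lower reaction energy from B3LYP-D3(BJ)/def2-SVP to ωB97M-V/def2-TZVP.

How often such an estimate holds was counted on some computed cases of the class; for further cases it may hold less often.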